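The bonds to be made and broken are read off the drawn reaction `CC[S@:5](=O)c1c(F)c(F)c(F)c(F)c1F.FC(F)(F)[C:9](=[O:7])[O:1][OH:3]>>CC[S:5](=O)(c1c(F)c(F)c(F)c(F)c1F)=[O:3].FC(F)(F)[C:9]([OH:7])=[O:1]`: S5-O3 and H3-O7 form, while O3-H3 and O3-O1 break. The oxygen O3 starts between O1 and H3 and ends on the sulfur S5, which keeps its ethyl group, its pentafluorophenyl ring and its oxygen. H3 passes to O7, the oxygen drawn double on C9. C9-O7 drops to a single bond and O1-C9 rises to a double bond. The trifluoromethyl group stays on C9. As drawn, from left to right, this step is an oxidation of a sulfoxide to a sulfone by a peracid. The barrier is computed for the neutral sulfoxide and the neutral peracid in the gas phase, so it gives no rate, and this step alone does not show how a sulfoxide compares with its sulfide.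

The saddle point of this step can be quoted as several numbers. Which kind of energy is meant? From which starting point is the count made? Where does the step lead?

For the numbers that come now, unless something else is named, an energy here is an electronic energy at ωB97M-V/def2-TZVP on geometries from B3LYP-D3(BJ)/def2-SVP in the gas phase and a barrier is counted from the separated molecules. Taken this way, the step has a barrier that comes to 17.1 kcal/mol in electronic energy above the separated molecules at ωB97M-V/def2-TZVP//B3LYP-D3(BJ)/def2-SVP in the gas phase. How far does the zero-point term move this height? With that term the step has a barrier that comes to 16.9 kcal/mol in electronic energy with zero-point energy above the separated molecules at ωB97M-V/def2-TZVP//B3LYP-D3(BJ)/def2-SVP in the gas phase. At B3LYP-D3(BJ)/def2-SVP in the gas phase, electronic energy with zero-point energy in place of electronic energy moves the barrier, counted from the separated molecules, by 0.2 kcal/mol: the two values count as about the same. Enthalpy comes next, and the computed step has a barrier that comes to 17.1 kcal/mol in enthalpy above the separated molecules at ωB97M-V/def2-TZVP//B3LYP-D3(BJ)/def2-SVP in the gas phase. At B3LYP-D3(BJ)/def2-SVP in the gas phase, enthalpy in place of electronic energy moves the barrier, counted from the separated molecules, by 0.0 kcal/mol: the two values count as about the same.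

The free energy of activation is the difference in Gibbs free energy between the transition state and its reactants at a stated temperature and standard state. In the harmonic treatment the calculation finds a barrier that comes to 25.8 kcal/mol in free energy (harmonic, 1 atm) above the separated molecules at ωB97M-V/def2-TZVP//B3LYP-D3(BJ)/def2-SVP in the gas phase. At B3LYP-D3(BJ)/def2-SVP in the gas phase, free energy (harmonic, 1 atm) in place of electronic energy raises the barrier, counted from the separated molecules, by 8.7 kcal/mol. The treatment of the low modes is a further choice. With the low modes after Grimme the step shows a barrier that comes to 29.4 kcal/mol in free energy (low modes after Grimme, 1 atm) above the separated molecules at ωB97M-V/def2-TZVP//B3LYP-D3(BJ)/def2-SVP in the gas phase. At B3LYP-D3(BJ)/def2-SVP in the gas phase, free energy (low modes after Grimme, 1 atm) in place of electronic energy raises the barrier, counted from the separated molecules, by 12.3 kcal/mol. The standard state is the remaining choice on this count. For the harmonic treatment the molar standard state brings a barrier that comes to 23.9 kcal/mol in free energy (harmonic, 1 M) above the separated molecules at ωB97M-V/def2-TZVP//B3LYP-D3(BJ)/def2-SVP in the gas phase. With the low modes after Grimme it brings a barrier that comes to 27.5 kcal/mol in free energy (low modes after Grimme, 1 M) above the separated molecules at ωB97M-V/def2-TZVP//B3LYP-D3(BJ)/def2-SVP in the gas phase.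

The two partners also form a complex, and this complex is a second starting point, the minimum at the reactant end of the path. Counted from it, the step has a barrier that comes to 21.9 kcal/mol in electronic energy above the complex of the two partners at ωB97M-V/def2-TZVP//B3LYP-D3(BJ)/def2-SVP in the gas phase. A harmonic free-energy count from the complex gives a barrier that comes to 18.8 kcal/mol in free energy (harmonic, 1 atm) above the complex of the two partners at ωB97M-V/def2-TZVP//B3LYP-D3(BJ)/def2-SVP in the gas phase. With the low modes after Grimme, the same starting point brings a barrier that comes to 20.1 kcal/mol in free energy (low modes after Grimme, 1 atm) above the complex of the two partners at ωB97M-V/def2-TZVP//B3LYP-D3(BJ)/def2-SVP in the gas phase.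

Where the step leads is the remaining question. The step shows a reaction energy that comes to -63.9 kcal/mol in electronic energy between the minima at the two ends of the path at B3LYP-D3(BJ)/def2-SVP in the gas phase. It also has a reaction energy that comes to -79.4 kcal/mol in electronic energy between the minima at the two ends of the path at ωB97M-V/def2-TZVP//B3LYP-D3(BJ)/def2-SVP in the gas phase.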